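In `C[N-:5][N+:1]#[C:9]C(F)(F)F.CC(=O)OC[C:2]#[C:8]C>>CC(=O)OC[c:2]1[c:9](C(F)(F)F)[n:1][n:5](C)[c:8]1C`, which bonds have to be made and which have to be broken?

The bonds to make are C9-C2 and N5-C8. As drawn, from left to right, this step is a 1,3-dipolar cycloaddition of a nitrile imine to an alkyne.

Start on the left with the nitrile imine, an open chain of the three atoms N5, N1 and C9. N5 carries a methyl group and the formal negative charge, N1 carries the formal positive charge and nothing else beyond its two chain neighbours, and C9, joined to N1 by a triple bond, carries a trifluoromethyl group. Its partner, the alkyne, is an acetate ester: C2 carries the methylene group bound to the ester oxygen, C8 carries a methyl group, and a triple bond joins C2 to C8.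

Each new bond links one end of the chain to one end of the alkyne: C9 goes with C2, and N5 goes with C8. The right side is a single neutral molecule, a pyrazole, whose ring has five atoms. No connection between two atoms is gone, which means that nothing breaks outright. C9-N1 and C2-C8, drawn as triple bonds on the left, are ring bonds on the right. In the ring, the trifluoromethyl group on C9 and the ester-bearing methylene group on C2 stand on neighbouring atoms, and the two methyl groups, on N5 and C8, also stand on neighbouring atoms.

The energies are electronic, in the gas phase; a reaction energy is the difference between the separate, relaxed molecules of the two sides; one set of geometries, optimised at B3LYP-D3(BJ)/def2-SVP, serves both levels. This step's reaction energy is -109.8 kcal/mol at B3LYP/def2-SVP and -119.5 kcal/mol at B3LYP-D3(BJ)/def2-SVP: the reaction energy shifts by -9.7 kcal/mol. In this class, with 384 steps counted, the same change of level shifts the reaction energy by -7.7 kcal/mol in the median, by -9.7 kcal/mol to -5.3 kcal/mol in eight of ten; this step is among those counted and lies at the lower end of that span. As to a further step of the class, the estimate of the reaction energy at B3LYP-D3(BJ)/def2-SVP is the value at B3LYP/def2-SVP less 7.7 kcal/mol, usually to within 2.4 kcal/mol (how far the span above reaches from its median); it is the shift's spread that the margin measures: how near either level comes to the true value is another matter. For this step the rule yields -109.8 kcal/mol less 7.7 kcal/mol, that is -117.5 kcal/mol; the value computed at B3LYP-D3(BJ)/def2-SVP is -119.5 kcal/mol, a gap of 2.0 kcal/mol, inside the margin.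

How often such an estimate holds was counted on some computed cases of the class; for further cases it may hold less often.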